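`c1ccc(OC[C@:9]2([Cl:1])[N:7]=[N:2]2)cc1`

Which bonds have to be made, and which have to be broken? Two have to break, C9-N7 and C9-N2, and no bond has to be made between atoms that start apart. You can check that on the reaction as drawn: `c1ccc(OC[C@:9]2([Cl:1])[N:7]=[N:2]2)cc1>>c1ccc(OC[C:9][Cl:1])cc1.[N:7]#[N:2]`. As drawn, from left to right, this step is a loss of dinitrogen from a diazirine to a carbene.

What is the reactant? Look at the left side. C9, N7 and N2 make a three-membered ring, and N7 and N2 are joined to each other by a double bond. So the ring holds two nitrogen atoms side by side, with C9 as its one carbon. What sits on C9 outside the ring? Two substituents: the chlorine atom Cl1 and a methylene group. That methylene group leads on to an oxygen atom, and the oxygen carries a phenyl ring. N7 and N2 bear no substituent at all; each is bonded to C9 and to the other nitrogen. No atom in the drawing carries a formal charge. The chain from the methylene group to the phenyl ring appears unchanged on the right side, and none of its atoms is labelled.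

Now the right side, where you find two molecules. What leaves? N7 and N2 depart as dinitrogen, the two atoms joined by a triple bond and bonded to nothing else. What stays? C9, with the ring gone, now has two neighbours, Cl1 and the methylene carbon, and it is the carbene centre.

Barriers from the reactant at its lowest located minimum, in electronic energy, in the gas phase, on geometries optimised at B3LYP-D3(BJ)/def2-SVP. This step's barrier reads 35.8 kcal/mol at M06-2X/def2-TZVP and 33.3 kcal/mol at ωB97M-V/def2-TZVP, a move by -2.5 kcal/mol. For that change the class's median is -2.1 kcal/mol over 53 steps computed alike; eight of ten lie between -2.4 kcal/mol and -1.8 kcal/mol; this step lies under the lower end of that span. For a next step of this class computed alike: add the class's median to the barrier at M06-2X/def2-TZVP and allow for 0.3 kcal/mol: in eight of ten or more of these steps the sum lay that near the barrier at ωB97M-V/def2-TZVP. This step's own sum, 33.7 kcal/mol, misses its barrier at ωB97M-V/def2-TZVP by 0.4 kcal/mol: more than the allowance; with nothing added the two barriers lie 2.5 kcal/mol apart; this step is one of the 53 steps counted.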